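The forecaster in this case could see the structures of the two reacting molecules, the bonds that change, the level of theory, the medium and what was being asked. It could see none of the calculated quantities: neither an energy, nor a length, nor a bond order. The discussion begins where the forecaster began, with the drawing.

Read from left to right, the step is drawn as `CC[N:9]=[N+:8]=[N-:4].C[C:2](C1CC1)=[CH2:7]>>CC[N:9]1[N:8]=[N:4][C@:2](C)(C2CC2)[CH2:7]1`. As drawn, from left to right, this step is a 1,3-dipolar cycloaddition of an azide to an alkene. Partner A is `CC[N:9]=[N+:8]=[N-:4]`, which bears N4, N8 and N9, and partner B is `[CH2:7]=[C:2](C)C1CC1`, which bears C2 and C7. In partner A the ethyl group stands on N9, and N4 is the terminal nitrogen of the chain N9, N8, N4. In partner B, C2 carries a methyl group and a cyclopropyl ring, while C7 is a methylene end. Two bonds form, N9-C7 and N4-C2, and these close a five-membered ring made of N9, N8, N4, C2 and C7. In the drawn product C2 is a quaternary carbon. C7-C2 drops to a single bond, and N9-N8 drops to a single bond.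

From these structures the forecaster reasoned that partner A was an ordinary alkyl azide and that partner B was unactivated apart from some donation by its substituents. It concluded that the cycloaddition would be slow, and it guessed a figure for the barrier above the complex of the two partners. On the lengths, the forecaster reasoned that the cyclopropyl group should stabilize positive character developing at C2. That should leave the bond from N9 to the open terminus C7 the shorter of the two. It also thought that the methyl and cyclopropyl groups on C2 would repel the approaching azide and push N4 away. The forecaster expected N4-C2 to be the longer of the forming bonds. For the position of the transition state, the forecaster judged that the bonds of the partners would be only modestly stretched. It expected both forming bonds to stand beyond their final single-bond lengths, and it concluded that the transition state would be central.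

The calculation locates a saddle point with a single imaginary frequency of 404i cm-1. Of the stretching of the two forming bonds in the imaginary mode, N9-C7 makes up 47%. The geometry of this point can now be taken one bond at a time. The optimised structure has N9-C7 at 2.14 Å at the transition state; the forecast of 2.15 Å for N9-C7 was 0.01 Å too long, which counts as a hit. For the other forming bond the structure has N4-C2 at 2.18 Å. The forecast of 2.35 Å for N4-C2 was 0.17 Å too long. N4-C2 at the transition state, 2.18 Å, is longer than N9-C7, 2.14 Å. For scale, the path ends with N9-C7 at 1.46 Å at the product end of the path and N4-C2 at 1.50 Å.

How far the bonds have come is a question for the electronic structure. Bond orders are Wiberg bond orders in the IAO basis and charges are IAO charges, at B3LYP-D3(BJ)/def2-SVP. The new bonds appear as N9-C7 with a bond order of 0.34 at the transition state and N4-C2 with a bond order of 0.33. The bonds of the partners stand at N9-N8 with a bond order of 1.42, C7-C2 with a bond order of 1.52 and N8-N4 with a bond order of 2.09. N9-C7 has covered 35% of the way to its product bond order, and N4-C2 has covered 34% of the way to its product bond order. On average the two forming bonds stand at 35% of their change in bond order, alongside a synchronicity of 0.99 at the transition state. The blind forecast that the transition state would be central does not hold: this is an early transition state. Along the path the bonds change in one stage. Between the partners, partner A has taken up 0.05 e of charge at the transition state, and partner B has given up 0.05 e of charge at the transition state.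

The energies remain. What follows is electronic energy at ωB97M-V/def2-TZVP on geometries from B3LYP-D3(BJ)/def2-SVP in the gas phase, with each barrier counted from the complex of the two partners, wherever nothing else is named. Each partner pays for its new shape, and the calculation assigns 22.1 kcal/mol of electronic energy to distort partner A into its transition-state shape at B3LYP-D3(BJ)/def2-SVP in the gas phase. Beside it stands 7.7 kcal/mol of electronic energy to distort partner B into its transition-state shape at B3LYP-D3(BJ)/def2-SVP in the gas phase. The contact between them brings an electronic interaction energy of -14.8 kcal/mol between the two distorted partners at the transition state at B3LYP-D3(BJ)/def2-SVP in the gas phase. Across the whole step the calculation arrives at a reaction energy that comes to -26.8 kcal/mol between the minima at the two ends of the path, in electronic energy at ωB97M-V/def2-TZVP//B3LYP-D3(BJ)/def2-SVP in the gas phase. Two measures of the climb are left to state. One is a barrier of 14.9 kcal/mol above the separated molecules, in electronic energy at B3LYP-D3(BJ)/def2-SVP in the gas phase. The other is a barrier of 25.4 kcal/mol above the complex of the two partners, in electronic energy at ωB97M-V/def2-TZVP//B3LYP-D3(BJ)/def2-SVP in the gas phase; the blind forecast of 27.0 kcal/mol for the barrier in electronic energy above the complex of the two partners at ωB97M-V/def2-TZVP//B3LYP-D3(BJ)/def2-SVP in the gas phase was 1.6 kcal/mol too high, which counts as a hit.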